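The step `C[C:6]#[N+:2][CH2-:8].COC(OC)/[CH:4]=[CH:7]\C>>COC(OC)[C@@H:4]1[C:6](C)=[N:2][CH2:8][C@@H:7]1C` has to make two bonds, C6-C4 and C8-C7. In the ylide, C6 is the carbon of the triple bond and carries a methyl group, C8 is the methylene end with the formal negative charge, and N2 between them bears the formal positive charge. In the alkene, C4 and C7 are the two carbons of the double bond: C4 carries the dimethoxymethyl group and C7 a methyl group. C4-C7 drops to a single bond, and none of the drawn bonds breaks outright. The triple bond between C6 and N2 is drawn as a double bond in the product, where C4, C6, N2, C8 and C7 make up a ring of five atoms. As drawn, from left to right, this step is a 1,3-dipolar cycloaddition of a nitrile ylide to an alkene.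

How high does the saddle point of this step stand, counted from the separated molecules and from the complex of the two partners? How much energy lies between the two sides of the reaction? And how far do these numbers differ from one level of theory to another? The saddle point and the minima on both sides were optimised at B3LYP-D3(BJ)/def2-SVP, and each other level named here is a single point on those geometries.

Here the level is B3LYP-D3(BJ)/def2-SVP in the gas phase, energies are told in electronic energy and a barrier is measured from the separated molecules, save where something else is named. For the saddle point the calculation finds a barrier of 1.9 kcal/mol above the separated molecules, in electronic energy at B3LYP-D3(BJ)/def2-SVP in the gas phase. The two partners also meet in a complex on the path, and the step then has a barrier of 9.2 kcal/mol above the complex of the two partners, in electronic energy at B3LYP-D3(BJ)/def2-SVP in the gas phase. Counted from the complex of the two partners the barrier in electronic energy at B3LYP-D3(BJ)/def2-SVP in the gas phase is 7.3 kcal/mol higher than counted from the separated molecules. The depth of the complex is no sharp number here: in a double-zeta basis close partners borrow each other's basis functions, and that lowers both the complex and the transition state by a few kcal/mol against the separated molecules. For the whole step, the computed value is a reaction energy of -72.5 kcal/mol between the separate, relaxed molecules of the two sides, in electronic energy at B3LYP-D3(BJ)/def2-SVP in the gas phase.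

The next single point keeps the basis set and takes another functional. The saddle point now comes out with a barrier of 4.1 kcal/mol above the separated molecules, in electronic energy at ωB97X-D/def2-SVP//B3LYP-D3(BJ)/def2-SVP in the gas phase. The two sides of the reaction stand at a reaction energy of -82.1 kcal/mol between the separate, relaxed molecules of the two sides, in electronic energy at ωB97X-D/def2-SVP//B3LYP-D3(BJ)/def2-SVP in the gas phase. From B3LYP-D3(BJ)/def2-SVP to ωB97X-D/def2-SVP//B3LYP-D3(BJ)/def2-SVP the barrier, counted from the separated molecules, rises by 2.2 kcal/mol; both barriers are in electronic energy in the gas phase.

The last level keeps that functional and changes the basis set. On the same geometries the saddle point has a barrier of 6.4 kcal/mol above the separated molecules, in electronic energy at ωB97X-D/def2-TZVP//B3LYP-D3(BJ)/def2-SVP in the gas phase. The two sides of the reaction are then separated by a reaction energy of -76.8 kcal/mol between the separate, relaxed molecules of the two sides, in electronic energy at ωB97X-D/def2-TZVP//B3LYP-D3(BJ)/def2-SVP in the gas phase. From B3LYP-D3(BJ)/def2-SVP to ωB97X-D/def2-TZVP//B3LYP-D3(BJ)/def2-SVP the barrier, counted from the separated molecules, rises by 4.5 kcal/mol; both barriers are in electronic energy in the gas phase.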